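`C[C:6]([O:9][C@H:7](C(N)=O)[CH:8]=[CH2:2])=[CH2:4]`

Notes to self on what "the barrier" means for this rearrangement. The bonds that matter: C4-C2 forms and O9-C7 breaks. Around them, C6-O9 rises to a double bond and C7-C8 rises to a double bond, while C4-C6 drops to a single bond and C8-C2 drops to a single bond. The whole thing as drawn is `C[C:6]([O:9][C@H:7](C(N)=O)[CH:8]=[CH2:2])=[CH2:4]>>C[C:6](=[O:9])[CH2:4][CH2:2]/[CH:8]=[CH:7]/C(N)=O`.

Reading the reactant `C[C:6]([O:9][C@H:7](C(N)=O)[CH:8]=[CH2:2])=[CH2:4]`: O9 links the vinylic carbon C6 to C7, and C7 carries the primary amide group and the vinyl group made of C8 and C2. C4 is the methylene end on the enol ether side, C2 the methylene end on the allyl side. In the product `C[C:6](=[O:9])[CH2:4][CH2:2]/[CH:8]=[CH:7]/C(N)=O` O9 has become a ketone oxygen, and the new alkene between C7 and C8 stands next to the amide carbon. At the saddle point the reacting atoms form a ring of six atoms, in a chair shape.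

One saddle point, then. How high is it? From which minimum is the height counted? What does each level of theory make of the same geometries? Does a solvent model move the value?

Convention before any energy: unless something else is named, an energy here is an electronic energy at ωB97M-V/def2-TZVP on geometries from B3LYP-D3(BJ)/def2-SVP in the gas phase, and a barrier is counted from the reactant at its lowest located minimum. With that convention the rearrangement has a barrier of 30.6 kcal/mol in electronic energy above the reactant at its lowest located minimum at ωB97M-V/def2-TZVP//B3LYP-D3(BJ)/def2-SVP in the gas phase.

The starting point of the count comes next. The path that runs back from the saddle point ends in a minimum of its own. For this other starting point the calculation finds a barrier of 27.5 kcal/mol in electronic energy above the minimum at the reactant end of the path at ωB97M-V/def2-TZVP//B3LYP-D3(BJ)/def2-SVP in the gas phase. Same saddle point, another zero, another number; I must always write down which one I quote.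

Now the level of theory: keeping the structures of the saddle point and of the minima on both sides as B3LYP-D3(BJ)/def2-SVP gave them, the barrier in electronic energy above the reactant at its lowest located minimum in the gas phase is 23.9 kcal/mol at B3LYP-D3(BJ)/def2-SVP, 23.2 kcal/mol at B3LYP-D3(BJ)/def2-TZVP, 31.6 kcal/mol at M06-2X/def2-TZVP, 26.9 kcal/mol at PBE0-D3(BJ)/def2-SVP and 30.6 kcal/mol at ωB97M-V/def2-TZVP. Against the level of the geometries, going from B3LYP-D3(BJ)/def2-SVP to B3LYP-D3(BJ)/def2-TZVP//B3LYP-D3(BJ)/def2-SVP, in electronic energy in the gas phase, moves the barrier, counted from the reactant at its lowest located minimum, by 0.6 kcal/mol, which counts as about the same. For the next functional, going from B3LYP-D3(BJ)/def2-SVP to PBE0-D3(BJ)/def2-SVP//B3LYP-D3(BJ)/def2-SVP, in electronic energy in the gas phase, raises the barrier, counted from the reactant at its lowest located minimum, by 3.0 kcal/mol. For the third, going from B3LYP-D3(BJ)/def2-SVP to M06-2X/def2-TZVP//B3LYP-D3(BJ)/def2-SVP, in electronic energy in the gas phase, raises the barrier, counted from the reactant at its lowest located minimum, by 7.8 kcal/mol.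

Solvent models come at the end of my notes. For acetonitrile, going from the gas phase to a conductor-like polarizable continuum model of acetonitrile at B3LYP-D3(BJ)/def2-SVP, in electronic energy, moves the barrier, counted from the reactant at its lowest located minimum, by 0.3 kcal/mol, which counts as about the same, and going from the gas phase to the SMD (solvation model based on density) continuum model of acetonitrile at B3LYP-D3(BJ)/def2-SVP, in electronic energy, moves the barrier, counted from the reactant at its lowest located minimum, by 0.5 kcal/mol, which counts as about the same. For toluene, going from the gas phase to a conductor-like polarizable continuum model of toluene at B3LYP-D3(BJ)/def2-SVP, in electronic energy, moves the barrier, counted from the reactant at its lowest located minimum, by 0.1 kcal/mol, which counts as about the same, and going from the gas phase to the SMD (solvation model based on density) continuum model of toluene at B3LYP-D3(BJ)/def2-SVP, in electronic energy, moves the barrier, counted from the reactant at its lowest located minimum, by 0.5 kcal/mol, which counts as about the same.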